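`C[n:3]1[n:1][n:4][c:7](-c2ccccc2-c2ccccc2)[n:2]1>>C[N-:3][N+:2]#[C:7]c1ccccc1-c1ccccc1.[N:1]#[N:4]`

`COC(=O)c1ccccc1-[c:7]1[n:4][n:1][n:3](C)[n:2]1>>COC(=O)c1ccccc1[C:7]#[N+:2][N-:3]C.[N:4]#[N:1]`

Read from left to right, both reactions drawn here are of one class: each is a loss of dinitrogen from a 2-substituted tetrazole to a nitrile imine.

The one change: the phenyl member has a phenyl group on the benzene ring where the methoxycarbonyl member has a methoxycarbonyl group, a methyl ester bonded through its carbonyl carbon. Everything else in the two drawings is identical. Each reactant is built from a five-membered ring of four nitrogens and one carbon, a methyl group on one ring nitrogen, and a benzene ring on the ring carbon. Labels, going round the ring: C7, N4, N1, N3, N2, and back to C7. The methyl sits on N3, which is bonded to N1 and N2. C7 carries the benzene ring. The changed group stands on the ring carbon next to the one bonded to C7, the ortho position. So it is on no reacting atom and next to none: the atom joining it to the benzene ring is three bonds from C7, further off.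

Same for both reactions: C7-N4 breaks and N3-N1 breaks. Nothing new is joined: each pair of atoms bonded in the products is a pair already bonded in the ring. N1 and N4 end up as dinitrogen, drawn with a triple bond. The remaining atoms open into a chain: C7 has a triple bond to N2, which carries a positive formal charge, and N2 is bonded to N3, which carries a negative formal charge and keeps the methyl. That chain is the nitrile imine, with the benzene ring and its phenyl or methoxycarbonyl group still on C7.

One set of geometries, from the gas phase, serves both media; for either member a barrier is the height above the reactant at its lowest located minimum; at 1.0 kcal/mol or less a gap counts as too close to call; the barriers are given in electronic energy, all of them at B3LYP-D3(BJ)/def2-SVP. The barriers in the gas phase are 41.6 kcal/mol for the phenyl member and 43.1 kcal/mol for the methoxycarbonyl member: the two lie 1.5 kcal/mol apart, and the phenyl member has the lower barrier. In a conductor-like polarizable continuum model of acetonitrile the barrier is 45.2 kcal/mol for the phenyl member and 46.8 kcal/mol for the methoxycarbonyl member, a gap of 1.6 kcal/mol with the phenyl member as the lower. With the change of medium the phenyl member's barrier moves by +3.6 kcal/mol and the methoxycarbonyl member's by +3.7 kcal/mol; the gap between the two, counted as the methoxycarbonyl member's barrier less the phenyl member's, changes from +1.5 kcal/mol to +1.6 kcal/mol, by 0.1 kcal/mol. Across 46 counted pairs of 46 reactions in this class, by size, the median move is 3.0 kcal/mol for a barrier and 0.4 kcal/mol for a gap, and eight gaps of ten move by 1.3 kcal/mol or less; where the gap is called in the gas phase, in 30 pairs, the order holds in the conductor-like model of acetonitrile in 24, turns in none and is too close to call in 6; the count takes in this pair too. With a further pair of the class in view, the gap in the conductor-like model of acetonitrile is usually found within 1.3 kcal/mol of the gap in the gas phase; against a gap's 0.4 kcal/mol, a barrier's own median move is 3.0 kcal/mol: twice as much or more; none of these numbers says how accurate the continuum model is. This pair's own move of the gap, 0.1 kcal/mol, lies within the 1.3 kcal/mol that covers eight cases of ten; the order of the two holds, with the phenyl member the lower in the gas phase as in the conductor-like model of acetonitrile.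

How often such an estimate holds was counted on some computed cases of the class; for further cases it may hold less often.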